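Exam question: follow the step `CCOC(=O)[C:9]#[N+:1][O-:3].C[C:6]#[C:7]Br>>CCOC(=O)[c:9]1[n:1][o:3][c:7](Br)[c:6]1C` along its path from the reactant end to the product end, and give its barrier and the place of its transition state.

The answer begins at the reactant end, where every bond stands as drawn in the two reactants. In `CCOC(=O)[C:9]#[N+:1][O-:3]` the ethyl ester group is attached to C9, C9 is joined to N1 by a triple bond, and N1 is joined to O3 by a single bond; N1 is drawn with a plus sign and O3 with a minus sign. In `C[C:6]#[C:7]Br` C6 and C7 are joined by a triple bond, C6 carries the methyl group and C7 carries the bromine. As drawn, from left to right, this step is a 1,3-dipolar cycloaddition of a nitrile oxide to an alkyne.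

The drawn product `CCOC(=O)[c:9]1[n:1][o:3][c:7](Br)[c:6]1C` has a ring of five atoms: C9, N1, O3, C7 and C6, in that sequence. The ester group stays on C9, the methyl group on C6 and the bromine on C7. Two bonds form: C9-C6 joins the carbon end of one reactant to the methyl-bearing carbon of the other, and O3-C7 joins the oxygen end to the bromine-bearing carbon. C9-N1 and C6-C7 are triple bonds in the reactants and ring bonds in the product.

The structures say no more than this; what lies between the two ends needs energies and bond orders. Energies are given in electronic energy at B3LYP-D3(BJ)/def2-SVP in the gas phase and a barrier is counted from the complex of the two partners, unless something else is named. Bond orders are Wiberg bond orders in the IAO basis and charges are IAO charges.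

The atoms to look at are C9 and C6, then O3 and C7, the pairs that the new bonds will join. 1% into the stretch of the path in which the bonds change, the electronic energy at B3LYP-D3(BJ)/def2-SVP in the gas phase stands at 16.2 kcal/mol above the complex of the two partners; C9-C6 is 2.54 Å long (bond order 0.07), O3-C7 is 2.60 Å long (0.05).

How high is the barrier on this path? The climb comes out as a 20.4 kcal/mol barrier in electronic energy above the complex of the two partners at B3LYP-D3(BJ)/def2-SVP in the gas phase. Beside it stands a 22.8 kcal/mol barrier in electronic energy above the complex of the two partners at ωB97M-V/def2-TZVP//B3LYP-D3(BJ)/def2-SVP in the gas phase.

Where does the transition state lie? The transition state comes at 22% of the stretch of the path in which the bonds change.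

Is that transition state early or late? Early or late is judged here by the bond orders: on average the two forming bonds have come 18% of their way at the transition state (early under 40%, late over 60%), which makes it early; the place on the way, in per cent of the stretch, is a second measure. Along the path the bonds change in one stage.

Turn again to C9-C6 and O3-C7, the two new bonds. 96% into the stretch of the path in which the bonds change, the electronic energy at B3LYP-D3(BJ)/def2-SVP in the gas phase stands at 57.2 kcal/mol below the complex of the two partners; C9-C6 is 1.51 Å long (bond order 1.14), O3-C7 is 1.48 Å long (1.01). The path goes on beyond the point at 96% of that stretch: the energy there is still 19.1 kcal/mol above the minimum at the product end of the path. The calculation gives a reaction energy that comes to -76.3 kcal/mol in electronic energy between the minima at the two ends of the path at B3LYP-D3(BJ)/def2-SVP in the gas phase.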